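`CS[C:2](=[S:3])[O:1][c:7]1ccccc1C(C)=O`

Of the bonds C7-S3 and C7-O1, which has to be made and which has to be broken in `CS[C:2](=[S:3])[O:1][c:7]1ccccc1C(C)=O>>CS[C:2]([S:3][c:7]1ccccc1C(C)=O)=[O:1]`?

As drawn, from left to right, this step is a 1,3 shift of an aryl group from oxygen to sulfur in O-aryl thiono compounds.

C7-S3 is the bond to be made, and C7-O1 is the bond to be broken.

What sits at the reacting atoms in the reactant? C7 is a carbon of a benzene ring, and the ring carbon next to it bears an acetyl group. O1 links C7 to C2. Besides O1, C2 bears a methylthio group and S3, which is joined to it by a double bond. S3 has no other bond, and the path from S3 to C7 runs through C2 and O1.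

What is new in the product? C7 now bears S3 in the place of O1, and S3 bridges the ring and C2. C2-S3 drops to a single bond. O1-C2 rises to a double bond, and O1 is now a carbonyl oxygen with C2 as its one neighbour.

Counted from the reactant at its lowest located minimum: electronic energies, gas phase, geometries from B3LYP-D3(BJ)/def2-SVP throughout.

This step's barrier is 38.7 kcal/mol at B3LYP-D3(BJ)/def2-SVP and 36.5 kcal/mol at B3LYP-D3(BJ)/def2-TZVP: it moves by -2.2 kcal/mol.

Computed alike, 253 steps of its class show a median move of -2.3 kcal/mol; eight of ten of those steps lie between -2.5 kcal/mol and -1.9 kcal/mol: this step lies inside that span.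

For a next step computed alike expect the barrier at B3LYP-D3(BJ)/def2-TZVP within 0.4 kcal/mol of its barrier at B3LYP-D3(BJ)/def2-SVP plus the class's median: in the class itself that held for eight of ten or more of the steps.

Before anything is added, this step's two barriers stand 2.2 kcal/mol apart; the median puts the sum at 36.4 kcal/mol, a distance of 0.1 kcal/mol: within the allowance.

This step belongs to the 253 steps counted.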